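Start with what the drawing puts on the atoms that react in `C[C:3]#[N+:8][C-:2](c1cccc(Cl)c1)[CH:5]=[CH2:6]>>C[C:3]1=[N:8][C:2](c2cccc(Cl)c2)=[CH:5][CH2:6]1`. The reactant, `[CH2:6]=[CH:5][C-:2]([N+:8]#[C:3]C)c1cccc(Cl)c1`, has a methyl group on C3, and the only other neighbour of C3 is N8, joined to it by a triple bond as drawn. N8 bears the formal plus charge and has no group of its own: its two neighbours are C3 and C2. C2 bears the formal minus charge and has two carbon groups on it, a meta-chlorophenyl group and the vinyl group made up of C5 and C6. The chlorine is on no reacting atom; it stands on the aryl ring, at the meta position relative to C2. C5 is next to C2 and bears one hydrogen. C6 is a bare methylene end, with two hydrogens and no substituent. So the two carbons that have to meet are C3, which bears a methyl group, and C6, which bears none.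

As drawn, from left to right, this step is a 1,5-electrocyclisation of a C-vinyl nitrile ylide.

Read along the reacting atoms, the run goes C3, N8, C2, C5, C6, and its two end atoms are not bonded to each other in the reactant. C3-C6 forms as the one new bond, and it closes the ring. No bond breaks outright: the other changes on the drawing are changes of order. C5-C6 drops to a single bond. C2-C5 rises to a double bond. C3-N8 goes from the triple bond of the reactant to the double bond of the product.

The product, `C[C:3]1=[N:8][C:2](c2cccc(Cl)c2)=[CH:5][CH2:6]1`, is a five-membered ring of four carbons and one nitrogen. The methyl group stays on C3, which is now a ring carbon with a double bond to N8. The meta-chlorophenyl group stays on C2, which now has its double bond to C5. C6 is a ring methylene between C5 and C3, with its two hydrogens. No hydrogen moves, and C5 keeps its one. The formal charges on N8 and C2 are gone, and the product is drawn neutral. No atom leaves and none comes in: reactant and product are isomers.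

Counted from the minimum at the reactant end of the path, the energies are electronic, at B3LYP-D3(BJ)/def2-SVP in the gas phase; how far a bond has come is measured by the share made of its change in Wiberg bond order from end to end of the path. This step's barrier is 11.5 kcal/mol and its reaction energy -42.9 kcal/mol. The saddle point in numbers: C3-C6 2.42 Å (bond order 0.31). At the saddle point the forming bond has come 24% of its way; its class, 66 steps computed alike, has a median of 25%, with eight of ten from 24% to 25%: this step lies at the lower edge of that span, within a point of its end. These steps split at their median reaction energy, -42.9 kcal/mol: the more downhill half has its saddle points at a median of 24%, the other half at 25%: within a point of each other: in this class the two halves do not part; this step is of the more downhill half. Three classes, computed alike and ordered by their median reaction energies, each with that median and, behind it, the median of how far the bonds have come at its saddle points: this step's own class, 66 steps: -42.9 kcal/mol, 25%; 216 steps of the kind a four-electron ring opening of a 2H-oxete: -27.6 kcal/mol, 48%; 136 steps of the kind a 1,3-shift of a silyl group from carbon to oxygen: -7.9 kcal/mol, 54%. Within one point of the median of this step's class: there lie eight of ten or more of its steps, and so much a next step of the class has to allow for. B3LYP-D3(BJ)/def2-SVP puts this step's reaction energy too high: on the same geometries ωB97M-V/def2-TZVP gives -52.1 kcal/mol. At ωB97M-V/def2-TZVP the median reaction energy for this step's class would be about -51 kcal/mol in place of -42.9 kcal/mol.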